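Drawn out, this case starts from one dipole and two alkenes. The dipole `COC(=O)[N-:4][N+:6](C)=[CH2:5]` carries the ester group on N4 and a methyl group on N6, and its methylene end is C5. The alkene partner is `C/[CH:8]=[CH:9]/C` in the methyl member and `C/[CH:9]=[CH:8]/[N+](=O)[O-]` in the nitro member. C9 bears a methyl group in both alkenes, and the one group that differs stands on C8. The reaction of the methyl member is drawn as `COC(=O)[N-:4][N+:6](C)=[CH2:5].C/[CH:8]=[CH:9]/C>>COC(=O)[N:4]1[N:6](C)[CH2:5][C@@H:8](C)[C@@H:9]1C`, and the nitro member carries the same labels on its reacting atoms. C5-C8 forms and N4-C9 forms. The product `COC(=O)[N:4]1[C@@H:9](C)[C@H:8](C)[CH2:5][N:6]1C` is a five-membered ring. The varied group therefore sits on C8, an atom that gains a bond.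

From the structures the forecaster reasoned that the dipole would act as a nucleophile and that its barrier would depend on how well the alkene accepts electron density. It reasoned that an alkene with methyl groups on both C8 and C9 would be unactivated and mildly electron-rich. The alkene with the nitro group should be strongly electron-poor, with a low empty orbital well matched to the occupied orbital of the dipole. The forecaster expected the lower barrier for the nitro member and guessed a figure for the gap.

Energies are given in electronic energy at ωB97M-V/def2-TZVP//B3LYP-D3(BJ)/def2-SVP in the gas phase and a barrier is counted from the separated molecules, unless something else is named. On the direction: the blind forecast that the nitro member would have the lower barrier holds: the barrier in electronic energy above the separated molecules at ωB97M-V/def2-TZVP//B3LYP-D3(BJ)/def2-SVP in the gas phase for the methyl member, 7.1 kcal/mol, is higher than that for the nitro member, -2.8 kcal/mol. As to the size, the blind forecast of 8.0 kcal/mol for the gap by which the nitro member would lie below the other, both barriers taken in electronic energy above the separated molecules at ωB97M-V/def2-TZVP//B3LYP-D3(BJ)/def2-SVP in the gas phase, came out 1.9 kcal/mol too small, which counts as a hit. With the nitro group on C8, the barrier in electronic energy above the separated molecules at ωB97M-V/def2-TZVP//B3LYP-D3(BJ)/def2-SVP in the gas phase of the nitro member lies 9.9 kcal/mol below that of the methyl member.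

The inquiry turns now to the transition states, and to the bond that reaches the varied atom. There, C5-C8 at the transition state of the methyl member, 2.22 Å, is shorter than that bond at the transition state of the nitro member, 2.37 Å. For the bond at C9, which bears the methyl group in both members, N4-C9 at the transition state of the nitro member, 2.08 Å, is shorter than that bond at the transition state of the methyl member, 2.31 Å. For how far the bonds have changed, by bond order is meant the Wiberg bond order in the IAO basis, at B3LYP-D3(BJ)/def2-SVP. In these terms, the mean share of their change in bond order that the two forming bonds have made at the transition state of the methyl member, 30%, and that at the transition state of the nitro member, 31%, are about the same. The transition state is early in both members. The calculation assigns a synchronicity of 0.85 at the transition state of the methyl member, beside a synchronicity of 0.80 at the transition state of the nitro member. At the end of the step, the reaction energy in electronic energy between the separate, relaxed molecules of the two sides at ωB97M-V/def2-TZVP//B3LYP-D3(BJ)/def2-SVP in the gas phase for the methyl member, -52.2 kcal/mol, and that for the nitro member, -52.2 kcal/mol, are about the same.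

And the C5-C8 distance at the transition state, set beside the barrier?

In this pair the lower barrier in electronic energy above the separated molecules at ωB97M-V/def2-TZVP//B3LYP-D3(BJ)/def2-SVP in the gas phase goes with the longer C5-C8 distance at the transition state.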